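The one change between the two reactions lies in the aldehyde partner: its methylene carbon carries a dimethylcarbamoyl group in one member, as in `CN(C)C(=O)CC=O`, and a 3-furyl group in the other, as in `O=CCc1ccoc1`. Both members share the other partner, the methoxyfuran `COc1ccco1`. The dimethylcarbamoyl member is drawn as `CO[c:8]1o[cH:1][cH:2][cH:6]1.CN(C)C(=O)C[CH:7]=[O:3]>>CO[C@:8]12O[C@H:1]([CH:2]=[CH:6]1)[O:3][C@@H:7]2CC(=O)N(C)C`, and the 3-furyl member differs from it in that group alone.

In the labelled structures, C8 carries the methoxy group and the ring oxygen, C1 is the carbon on the other side of that ring oxygen, and C7 and O3 make up the aldehyde group. Two bonds form, C8-C7 and C1-O3, and a bicyclic product results. C7-O3 drops to a single bond, C8-C6 and C2-C1 drop to single bonds, and C6-C2 rises to a double bond. At the transition state the reacting atoms form a ring of six atoms, and the arrangement is endo in both members. The varied group stands on the methylene carbon bonded to C7, one atom away from a reacting atom.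

What does this change do to the barrier? Does it reach the new bond at C7, and does it reach the other new bond, C1-O3? For all that comes next, energies are given in electronic energy at ωB97M-V/def2-TZVP//B3LYP-D3(BJ)/def2-SVP in the gas phase and a barrier is counted from the separated molecules, unless something else is named. Going from the 3-furyl member to the dimethylcarbamoyl member lowers the barrier in electronic energy above the separated molecules at ωB97M-V/def2-TZVP//B3LYP-D3(BJ)/def2-SVP in the gas phase by 1.4 kcal/mol, from 24.5 kcal/mol to 23.1 kcal/mol.

The saddle points come next. At C7, the atom beside the methylene carbon that holds the varied group, C8-C7 at the transition state of the dimethylcarbamoyl member, 1.88 Å, is shorter than that bond at the transition state of the 3-furyl member, 1.95 Å. The other new bond joins O3 to C1, and there C1-O3 at the transition state of the dimethylcarbamoyl member, 2.05 Å, is longer than that bond at the transition state of the 3-furyl member, 1.97 Å. Bond orders are Wiberg bond orders in the IAO basis, at B3LYP-D3(BJ)/def2-SVP. On that scale, how far has each new bond come? At the transition state of the dimethylcarbamoyl member, C1-O3 is less advanced than C8-C7. Set side by side, the two members are about the same in the share of its change in bond order that C8-C7 has made and the share of its change in bond order that C1-O3 has made, all at the transition state. As for the place of the saddle point along the path, the transition state is central in both members.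

Where does the step end? The reaction energy in electronic energy between the separate, relaxed molecules of the two sides at ωB97M-V/def2-TZVP//B3LYP-D3(BJ)/def2-SVP in the gas phase for the 3-furyl member, -1.7 kcal/mol, and that for the dimethylcarbamoyl member, -1.7 kcal/mol, are about the same. The functional used for the geometries gives its own pair of barriers: the barrier in electronic energy above the separated molecules at B3LYP-D3(BJ)/def2-SVP in the gas phase for the 3-furyl member, 21.7 kcal/mol, is higher than that for the dimethylcarbamoyl member, 19.5 kcal/mol.

Which distance at the transition state goes with the barrier in this pair? In this pair the lower barrier in electronic energy above the separated molecules at ωB97M-V/def2-TZVP//B3LYP-D3(BJ)/def2-SVP in the gas phase goes with the longer C1-O3 distance at the transition state.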